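`C[c:2]1o[c:4](C)[cH:9][cH:3]1.COC[C:1](C)=[S:5]`

Both reactions start from the same diene, `Cc1ccc(C)o1`, and both join it to a partner that has a carbon-sulfur double bond between C1 and S5, with a methyl group on C1. For the methoxymethyl member the step is drawn as `C[c:2]1o[c:4](C)[cH:9][cH:3]1.COC[C:1](C)=[S:5]>>COC[C@:1]1(C)[C@@:2]2(C)O[C@:4](C)([CH:9]=[CH:3]2)[S:5]1`. In both reactions C2-C1 and C4-S5 form in the same step. C1-S5 drops to a single bond, C3-C9 rises to a double bond, and C2-C3 and C9-C4 each drop to a single bond.

The one change is the second group on C1: methoxymethyl in `COC[C:1](C)=[S:5]`, cyclopropyl in `C[C:1](=[S:5])C1CC1`. C1 gains a bond in the reaction, so the varied group sits directly on a reacting atom, and that atom is also bonded to S5. How high is the barrier with each group? Does the change at C1 show up at C2-C1 alone, or also at C4-S5, at the sulfur end of the partner? Where does each reaction end?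

Unless the sentence names something else, read every energy as electronic energy at ωB97M-V/def2-TZVP on geometries from B3LYP-D3(BJ)/def2-SVP in the gas phase and every barrier as measured from the separated molecules. Across the pair, from the methoxymethyl member to the cyclopropyl member the barrier in electronic energy above the separated molecules at ωB97M-V/def2-TZVP//B3LYP-D3(BJ)/def2-SVP in the gas phase goes up by 3.4 kcal/mol, from 10.8 kcal/mol to 14.2 kcal/mol.

Next come the two transition states. In each, the reacting atoms form a ring of six atoms, and each is endo, with methoxymethyl as the reference group in one and cyclopropyl in the other. Bond orders are Wiberg bond orders in the IAO basis, at B3LYP-D3(BJ)/def2-SVP. C2-C1 is the new bond at the atom that carries the group: how long is it at the saddle point, and how far has its bond order moved? The same questions go to C4-S5, the new bond at sulfur. The two members are about the same in the C2-C1 distance, the C4-S5 distance, the share of its change in bond order that C2-C1 has made and the share of its change in bond order that C4-S5 has made, all at the transition state. Along the path, the transition state is central in both members.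

The products keep the varied group on C1. At the end of the step, the reaction energy in electronic energy between the separate, relaxed molecules of the two sides at ωB97M-V/def2-TZVP//B3LYP-D3(BJ)/def2-SVP in the gas phase for the cyclopropyl member, -9.3 kcal/mol, is higher than that for the methoxymethyl member, -15.0 kcal/mol.

The barrier can also be read from the method that supplied the geometries. The barrier in electronic energy above the separated molecules at B3LYP-D3(BJ)/def2-SVP in the gas phase for the cyclopropyl member, 11.0 kcal/mol, is higher than that for the methoxymethyl member, 6.9 kcal/mol.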